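On seeing `C[O:6][C:8]#N.N[C:2]#[N:1]>>C[O:6]/[N:1]=[C:2](/N)[C:8]#N`, the forecaster thought of one costly motion in which the methoxy oxygen O6 passes from C8 to N1 while C2 joins C8. Partner A is `C[O:6][C:8]#N`, which bears O6 and C8, and partner B is `[N:1]#[C:2]N`, which bears N1 and C2. As drawn, C8 of partner A is bonded to O6 and triply to a nitrogen, while C2 of partner B is triply bonded to N1 and carries an amino group. Two bonds must form, C2-C8 and O6-N1, and one must break, O6-C8; C2-N1, a triple bond in partner B, is drawn as a double bond in the product.

The forecaster pictured a ring of four atoms, with O6 and C8 on one side and C2 and N1 on the other. It judged such an exchange costly in itself because the two triple-bond systems should be poorly aligned for it and because O6 would have to leave C8 with no assistance. The forecaster reasoned that the amino group on C2 should help somewhat, making C2 a reasonable nucleophile toward C8 and N1 basic enough to accept the oxygen, but it was mistaken about C2, which is the electrophilic end of this nitrile, N1 being the nucleophilic one. The forecaster argued that the new oxygen-nitrogen bond would be weak, and it concluded that this help would cover only part of the cost. For the reacting bonds at the transition state, the forecaster expected O6-C8 to be stretched but still present and O6-N1 to be still long. The forecaster reasoned that a triple bond and a strong carbon-oxygen bond would be traded for a carbon-carbon single bond, a carbon-nitrogen double bond and a weak oxygen-nitrogen bond. It concluded that the step should be roughly balanced in energy and that the transition state should stand central on the path.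

What the calculation gives begins with the saddle point itself, which has a single imaginary frequency of 568i cm-1. The path runs in one stage. Next come the distances, starting with the carbon-carbon contact, where the step runs from a C2-C8 distance of 1.53 Å at the transition state to a C2-C8 distance of 1.45 Å at the product end of the path. The bond that must break starts the path as an O6-C8 distance of 1.27 Å at the reactant end of the path and stands at an O6-C8 distance of 1.54 Å at the transition state. The forecast of 1.95 Å for O6-C8 was 0.41 Å too long. The forming bond to N1 is the other length to follow, with an O6-N1 distance of 1.38 Å at the product end of the path set against an O6-N1 distance of 1.90 Å at the transition state. The forecast of 1.85 Å for O6-N1 was 0.05 Å too short, which counts as a hit.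

The bond orders give a second view of the same structure; by bond order is meant the Wiberg bond order in the IAO basis, by charge the IAO charge, at B3LYP-D3(BJ)/def2-SVP. The carbon-carbon contact has a C2-C8 bond order of 0.85 at the transition state, and C2-C8 has covered 82% of the way to its product bond order. On O6 the two bonds stand at an O6-N1 bond order of 0.55 and an O6-C8 bond order of 0.67. O6-N1 has covered 53% of the way to its product bond order, and O6-C8 has covered 46% of the way to its product bond order. For the path as a whole, along the path O6-N1 and O6-C8 change together. On average the three forming and breaking bonds stand at 60% of their change in bond order at the transition state. The blind forecast that the transition state would be central does not hold: the transition state is late.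

Charge moves between the partners as well. Partner B has given up 0.14 e of charge at the transition state, and partner A has taken up 0.14 e of charge at the transition state. At N1 the change runs from N1 with a charge of -0.35 e at the reactant end of the path to N1 with a charge of -0.20 e at the transition state. At C8 the comparison sets C8 with a charge of 0.34 e at the reactant end of the path beside C8 with a charge of 0.20 e at the transition state. The frontier orbitals offer a gap of 8.3 eV from the HOMO of partner B to the LUMO of partner A at B3LYP-D3(BJ)/def2-SVP and a gap of 8.5 eV from the HOMO of partner A to the LUMO of partner B at B3LYP-D3(BJ)/def2-SVP.

The last question is the energy of the step. What follows is electronic energy at M06-2X/def2-TZVP on geometries from B3LYP-D3(BJ)/def2-SVP in the gas phase wherever nothing else is named, with each barrier counted from the separated molecules. For the two partners at the transition state, the 45.9 kcal/mol of electronic energy to distort partner A, the 29.9 kcal/mol of electronic energy to distort partner B and the electronic interaction energy of -17.7 kcal/mol between them add up to the barrier of 58.1 kcal/mol in electronic energy above the separated molecules at B3LYP-D3(BJ)/def2-SVP in the gas phase. The electronic distortion energy of partner B at B3LYP-D3(BJ)/def2-SVP in the gas phase, 29.9 kcal/mol, is smaller than that of partner A, 45.9 kcal/mol. The step as a whole carries a 74.8 kcal/mol barrier in electronic energy above the separated molecules at M06-2X/def2-TZVP//B3LYP-D3(BJ)/def2-SVP in the gas phase. The blind forecast of 42.0 kcal/mol for the barrier in electronic energy above the separated molecules at M06-2X/def2-TZVP//B3LYP-D3(BJ)/def2-SVP in the gas phase was 32.8 kcal/mol too low.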